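Start with what you can see on the board: the reacting atoms and the groups they carry. The first partner is `[CH:5]#[N+:4][CH2-:9]`, a chain of three heavy atoms. C5 at one end carries a single hydrogen and is joined to N4 by a triple bond. N4 bears the formal positive charge, and C9 at the other end is a methylene carbon with the formal negative charge. The second partner is `C/[CH:7]=[CH:8]\[N+](=O)[O-]`. Its double bond joins C7 and C8. C7 carries the methyl group and C8 carries the nitro group.

How can these two meet? Each end of the chain must reach one alkene carbon, and there are two ways to arrange that. Path 1 is drawn as `[CH:5]#[N+:4][CH2-:9].C/[CH:7]=[CH:8]\[N+](=O)[O-]>>C[C@H:7]1[CH:5]=[N:4][CH2:9][C@H:8]1[N+](=O)[O-]`. Here C5-C7 forms and C9-C8 forms, and C7-C8 drops to a single bond. Path 2 is drawn as `[CH:5]#[N+:4][CH2-:9].C/[CH:7]=[CH:8]\[N+](=O)[O-]>>C[C@@H:7]1[CH2:9][N:4]=[CH:5][C@@H:8]1[N+](=O)[O-]`. Here C5-C8 forms and C9-C7 forms, and C8-C7 drops to a single bond. In both drawn products N4 is double-bonded to C5, C9 is a ring methylene, and C7 and C8 stay neighbours.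

Which pairing would you bet on from the drawing alone? The forecaster reasoned that the nitro group would pull electron density from C8 and leave C7 as the site for a nucleophile. The forecaster thought that C5 would hold the highest filled orbital and be the stronger nucleophile of the two ends. The forecaster argued that C5 should attack C7 and that C9 should close onto C8. Path 2 would pair C5 with C8 and leave C9 to do the work at C7, a mismatch of polarity that should cost energy. The forecaster expected that path 1 would have the lower barrier. The forecaster guessed a size for the gap as well.

Energies are given in electronic energy at ωB97M-V/def2-TZVP//B3LYP-D3(BJ)/def2-SVP in the gas phase and a barrier is counted from the separated molecules, unless something else is named. The blind forecast that path 1 would have the lower barrier holds: the barrier in electronic energy above the separated molecules at ωB97M-V/def2-TZVP//B3LYP-D3(BJ)/def2-SVP in the gas phase on path 2, 3.5 kcal/mol, is higher than that on path 1, 1.0 kcal/mol. On the size of the gap, the blind forecast of 3.0 kcal/mol for the gap by which path 1 would lie below the other, both barriers taken in electronic energy above the separated molecules at ωB97M-V/def2-TZVP//B3LYP-D3(BJ)/def2-SVP in the gas phase, came out 0.5 kcal/mol too large, which counts as a hit.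

Where does that leave the fork? Path 1 is favoured over path 2, of the paths computed, and the barrier in electronic energy above the separated molecules at ωB97M-V/def2-TZVP//B3LYP-D3(BJ)/def2-SVP in the gas phase of path 1 lies 2.5 kcal/mol below that of path 2.

Now walk up to the saddle points and look at the atoms. You need the scale before you read anything there: charges are IAO charges and bond orders are Wiberg bond orders in the IAO basis, at B3LYP-D3(BJ)/def2-SVP. How far along are the two paths? The transition state is early in both paths. Look at the two new bonds of the first path: C5-C7 stands at 28% of its change in bond order at the transition state of path 1, and C9-C8 stands at 14% of its change in bond order. Cross the fork and read the same pair of questions: C5-C8 stands at 19% of its change in bond order at the transition state of path 2, and C9-C7 stands at 26% of its change in bond order.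

What about the charges? Begin at the hydrogen-bearing end of the chain: the charge on C5 at the transition state of path 2, -0.08 e, and that at the transition state of path 1, -0.09 e, are about the same. At the methylene end the calculation has -0.21 e on C9 at the transition state of path 1, beside -0.23 e on C9 at the transition state of path 2. Then come the alkene carbons, with -0.08 e on C7 at the transition state of path 1 and -0.18 e on C8. Across the fork you read -0.12 e on C7 at the transition state of path 2 and -0.13 e on C8.

And the products at the far end of each path? The reaction energy in electronic energy between the separate, relaxed molecules of the two sides at ωB97M-V/def2-TZVP//B3LYP-D3(BJ)/def2-SVP in the gas phase on path 1, -78.2 kcal/mol, is lower than that on path 2, -76.5 kcal/mol. Finally, compare the two paths once more: the barrier in electronic energy above the separated molecules at B3LYP-D3(BJ)/def2-SVP in the gas phase on path 1, -1.9 kcal/mol, is lower than that on path 2, 0.7 kcal/mol.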